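Groups first, for this reaction: `CC[C:5]#[N+:3][S-:2].COC(=O)[C:1]#[C:4]C(F)(F)F>>CC[c:5]1[n:3][s:2][c:1](C(=O)OC)[c:4]1C(F)(F)F`. One reactant is `CC[C:5]#[N+:3][S-:2]`. An ethyl group sits on C5, C5 is triple-bonded to N3, and N3 is bonded to S2. N3 carries the formal plus charge and S2 the formal minus charge. So the reacting chain runs C5, N3, S2, with the ethyl group on the carbon end and no group on the sulfur end. The other reactant is `COC(=O)[C:1]#[C:4]C(F)(F)F`. Each alkyne carbon carries one group: the methyl ester sits on C1 and the trifluoromethyl group on C4. Neither alkyne carbon has a hydrogen.

Now the product, `CC[c:5]1[n:3][s:2][c:1](C(=O)OC)[c:4]1C(F)(F)F`. Going round the ring gives C5, N3, S2, C1, C4, so five ring atoms: three carbons, one nitrogen and one sulfur, with the sulfur and nitrogen adjacent. Nothing leaves, as every atom of both reactants is still there, and the formal charges are gone from the drawing. The labels say which end of the chain meets which alkyne carbon: C5 bonds to C4 and S2 bonds to C1. So the ethyl-bearing carbon ends up next to the carbon with the trifluoromethyl group, and the sulfur next to the carbon with the ester. C4 stands between C5 and C1, which puts the three groups on three neighbouring ring carbons. Sulfur and nitrogen carry no group. Two bonds form in this step, and no bond inside the ethyl, ester or trifluoromethyl groups changes.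

Energies are electronic, at B3LYP-D3(BJ)/def2-SVP; the barrier is counted from the complex of the two partners; each number in a solvent rests on single points at the gas-phase geometries and is set against the gas phase; 0.5 kcal/mol or less counts as about the same.

For this step the calculation finds a barrier of 8.4 kcal/mol in the gas phase.

With the conductor-like model, acetonitrile raises the barrier by 1.0 kcal/mol; toluene raises it by 0.4 kcal/mol: the second counts as about the same as in the gas phase.

With SMD, acetonitrile raises the barrier by 1.7 kcal/mol; toluene raises it by 1.0 kcal/mol.

The two continuum models part most for acetonitrile: SMD gives a barrier 0.7 kcal/mol higher than the conductor-like model.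

Charges are IAO charges.

The labelled atoms are the sulfur S2, the nitrogen N3 and the carbon C5 of one reactant and the alkyne carbons C1 and C4 of the other; C5-C4 and S2-C1 form, and C5-N3 and C4-C1, triple as drawn in the reactants, end up as ring bonds.

At the transition state the labelled atoms bear about as much charge, signs aside, as at the reactant end of the path.

In every 100 steps computed alike whose labelled atoms bear about as much charge, signs aside, at the transition state, acetonitrile in the conductor-like model lowers the barrier in 48, raises it in 17 and leaves it about the same in 35: this step belongs to the 17 with the higher barrier; in SMD acetonitrile raises this step's barrier.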